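The bonds to make in `F[C:3][F:2].CC(C)(C(F)(F)F)[C:6]#[CH:5]>>CC(C)(C(F)(F)F)[C:6]1=[CH:5][C:3]1(F)[F:2]` are C3-C5 and C3-C6. As drawn, from left to right, this step is an addition of a singlet carbene to an alkyne (a cyclopropene forms). In the carbene, C3 carries two fluorines, F2 and an unlabelled one, and it has no hydrogen and no bond to any other atom. The alkyne has its triple bond at the end of the chain, between C5 and C6. C5 is the terminal carbon and bears one hydrogen. C6 bears a carbon that carries two methyl groups and a trifluoromethyl group. The two alkyne carbons therefore differ as drawn: one has a hydrogen, the other a carbon substituent. No bond is broken outright in the drawing: C5-C6, a triple bond in the alkyne, is a double bond in the product. In that product C3 is bonded to four atoms, its two fluorines, C5 and C6, and these three carbons make up a three-membered ring. As its zero a barrier has the separated molecules; no structure was relaxed in a solvent model: each such model acts on the gas-phase geometries as they are; the barriers told here are electronic energies, all at B3LYP-D3(BJ)/def2-SVP. For this step a barrier of 2.8 kcal/mol in the gas phase stands beside one of 3.7 kcal/mol in a conductor-like polarizable continuum model of toluene: the change of medium shifts the barrier by +0.9 kcal/mol. With 112 steps of this class counted, the same change of medium shifts the barrier by +0.8 kcal/mol in the median, and by +0.5 kcal/mol to +1.0 kcal/mol in eight of ten; this step belongs to those counted and lies within that span. For a further step that belongs to this class, the class's rule gives that step's barrier in the conductor-like model of toluene as the one in the gas phase plus 0.8 kcal/mol; the margin that goes with the estimate is 0.3 kcal/mol (so far does the span reach from its median); the margin is as wide as the shift scatters in the class and says nothing of a model's accuracy. On the present step 2.8 kcal/mol plus 0.8 kcal/mol comes out at 3.6 kcal/mol; in the conductor-like model of toluene the calculation finds 3.7 kcal/mol, and that leaves 0.1 kcal/mol, inside the margin; had nothing been added, 0.9 kcal/mol would lie between the two. With the geometries unchanged, a better level, ωB97M-V/def2-TZVP, gives this step a gas-phase barrier of 11.9 kcal/mol.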